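As drawn, a trimethylsilyl group sits on one reacting nitrogen and an acetyl group on one reacting carbon in `C[Si](C)(C)[N:3]=[N+:5]=[N-:1].CC(=O)[C:2]#[CH:6]>>CC(=O)[c:2]1[n:3]([Si](C)(C)C)[n:5][n:1][cH:6]1`. As drawn, from left to right, this step is a 1,3-dipolar cycloaddition of an azide to an alkyne.

The azide is a chain of three nitrogens. Silicon, with its three methyl groups, is bound to N3; N5 stands in the middle of the chain with a formal positive charge, and N1 stands at the open end with a formal negative charge. The alkyne is a methyl ketone: its carbonyl carbon is bound to C2, and C2 is joined to C6 by a triple bond. C6 is a terminal carbon and carries one hydrogen. Each partner thus has two distinct reacting ends as drawn. On the azide, N3 bears silicon and N1 bears no substituent; on the alkyne, C2 bears the acetyl group and C6 bears hydrogen.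

Two bonds form in the same step: N3-C2 joins the silicon-bearing nitrogen to the acetyl-bearing carbon, and N1-C6 joins the open end of the azide to the terminal carbon. No bond is drawn as breaking, and every atom of both molecules stays in the product. The product is a triazole, a five-membered ring of three nitrogens and two carbons, and it carries no formal charges. C2-C6, the triple bond of the alkyne, has become a ring bond. The trimethylsilyl group on N3 and the acetyl group on C2 now stand on neighbouring ring atoms, and C6 keeps its hydrogen.

Geometries from B3LYP-D3(BJ)/def2-SVP; on them electronic energies in the gas phase, barriers from the separated molecules. This step's barrier reads 10.1 kcal/mol at B3LYP-D3(BJ)/def2-SVP and 17.1 kcal/mol at ωB97M-V/def2-TZVP, a move by +7.0 kcal/mol. Its class, 125 steps computed alike, has a median of +5.8 kcal/mol for that change, with eight of ten from +5.1 kcal/mol to +6.7 kcal/mol: this step lies over the upper end of that span. The barrier at B3LYP-D3(BJ)/def2-SVP with the class's median added came within 0.9 kcal/mol of the barrier at ωB97M-V/def2-TZVP in eight of ten or more of these steps: allow for as much on a next step of the class. On this step itself 10.1 kcal/mol with the median added gives 15.9 kcal/mol, 1.2 kcal/mol from the 17.1 kcal/mol at ωB97M-V/def2-TZVP: outside that allowance.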